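Let us start where the forecaster started, with nothing on the board but the drawn structures. The reactant `C=[C:8]1[C:5](=O)[O:7][C@H:3]1C` is a lactone with a ring of four atoms: C8 carries the exocyclic methylene group, C5 is the carbonyl carbon, O7 is the ring oxygen, and C3 bears the methyl group. The products are `C=[C:8]=[CH:3]C` and `O=[C:5]=[O:7]`. Reading the drawings, C5-C8 breaks and C3-O7 breaks, while C3-C8 rises to a double bond and C5-O7 rises to a double bond. C8 ends as the middle carbon of the allene.

The forecaster thought at once of a ring opening in which both ring bonds give way in a single event. It reasoned that the two bonds would not stretch evenly. In the forecaster's view the carbon-oxygen bond should be the weaker and more polar of the two, so it should stretch first. The forecaster argued that the methyl group on C3 would steady positive character growing at that carbon. It reasoned that the exocyclic methylene group would let the electrons of the carbon-carbon bond flow into the cumulated system as it forms. The forecaster therefore expected C3-O7 to be clearly elongated at the saddle point, and it expected C5-C8 to be stretched to a lesser extent. The forecaster judged that neither bond would be wholly gone and that the new double bond would be only partly there, so it pictured a central transition state. For the barrier, the forecaster assumed that the methyl group and the methylene group should bring the activation down from what the unsubstituted ring would ask.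

Now we turn to the optimised geometries, one bond at a time. We take the carbon-carbon bond of the ring to begin with. In the calculation it starts from a C5-C8 distance of 1.50 Å at the reactant end of the path. At the saddle point we find a C5-C8 distance of 1.75 Å at the transition state. The forecast of 1.95 Å for C5-C8 came out 0.20 Å too long.

Next the carbon-oxygen bond. Its starting value is a C3-O7 distance of 1.48 Å at the reactant end of the path, and the optimised saddle point has a C3-O7 distance of 2.28 Å at the transition state. On this second length, the forecast of 2.15 Å for C3-O7 came out 0.13 Å too short, which counts as a hit.

The saddle point itself carries a single imaginary frequency of 811i cm-1, and within that mode C5-C8 makes up 79% of the stretching of the two breaking bonds in the imaginary mode.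

How far have the bonds come? A word on definitions before we answer: the bond orders are of Wiberg's kind, in the IAO basis and the charges are IAO charges, at B3LYP-D3(BJ)/def2-SVP. Counted that way, C3-O7 has made 84% of its change in bond order at the transition state, and C5-C8 has made 42% of its change in bond order. For the pair, the two breaking bonds have made 63% of their change in bond order on average. As to where the saddle point lies on the path, the blind forecast that the transition state would be central does not hold: the saddle point is late.

What remains on the board is the height of the climb. Our convention for energies: unless something else is named, an energy here is an electronic energy at ωB97M-V/def2-TZVP on geometries from B3LYP-D3(BJ)/def2-SVP in the gas phase, and a barrier is counted from the minimum at the reactant end of the path. The geometry level by itself gives a 44.4 kcal/mol barrier in electronic energy above the minimum at the reactant end of the path at B3LYP-D3(BJ)/def2-SVP in the gas phase. A second functional on the same geometries yields a 49.6 kcal/mol barrier in electronic energy above the minimum at the reactant end of the path at M06-2X/def2-TZVP//B3LYP-D3(BJ)/def2-SVP in the gas phase. The value we want comes out as a 49.5 kcal/mol barrier in electronic energy above the minimum at the reactant end of the path at ωB97M-V/def2-TZVP//B3LYP-D3(BJ)/def2-SVP in the gas phase. Set against that number, the blind forecast of 38.0 kcal/mol for the barrier in electronic energy above the minimum at the reactant end of the path at ωB97M-V/def2-TZVP//B3LYP-D3(BJ)/def2-SVP in the gas phase came out 11.5 kcal/mol too low.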